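`N=[C:5]=[CH2:8].C#C[C:2](=O)[CH3:3]`

The bonds to make are C8-C2 and C3-C5, the bond to break is C3-C2, and the step that asks for them is `N=[C:5]=[CH2:8].C#C[C:2](=O)[CH3:3]>>[H]/N=[C:5](/[CH2:8][C:2](=O)C#C)[CH3:3]`. A class means here the same pattern of bonds that form, break or change their order, between the same elements; its members are steps of two public data sets, computed anew. One partner is `N=[C:5]=[CH2:8]`, a ketenimine: a chain of three heavy atoms, nitrogen, C5 and C8, held by two double bonds in a row. The nitrogen bears one hydrogen, C5 bears nothing beyond its two double bonds, and C8 is a methylene end with two hydrogens. The other partner is `C#C[C:2](=O)[CH3:3]`, a methyl ketone with an ethynyl group on the carbonyl carbon. That carbonyl carbon is C2, which bears the oxygen, the ethynyl group and the methyl carbon C3, and C3 carries three hydrogens. Neither molecule has a formal charge as drawn, and neither holds a ring. C3-C2 breaks and C3-C5 forms in the same step, so the methyl group changes its carbon from C2 to C5. C8-C2 forms in that same step, and C8-C5 drops to a single bond. In the transition state the reacting atoms form a ring of four atoms: C2, C3, C5 and C8. What is new in the product `[H]/N=[C:5](\[CH3:3])[CH2:8][C:2](=O)C#C` is a carbon skeleton in which C5 bears the methyl group C3 beside its double bond to nitrogen, and C8 is a methylene link between C5 and C2. The carbon-nitrogen double bond, the carbonyl and the triple bond are drawn the same on both sides. On geometries from B3LYP-D3(BJ)/def2-SVP throughout: electronic energies in the gas phase, with barriers from the separated molecules. At M06-2X/def2-TZVP this step's barrier is 64.7 kcal/mol, at ωB97M-V/def2-TZVP 64.5 kcal/mol: a move by -0.2 kcal/mol. For that change the class's median is +0.1 kcal/mol over 189 steps computed alike; eight of ten lie between -1.0 kcal/mol and +1.5 kcal/mol; this step lies inside that span. The class's median move, +0.1 kcal/mol, is small: what counts on a next step of this class computed alike is the allowance: the barrier at M06-2X/def2-TZVP with the median added came within 1.4 kcal/mol of the barrier at ωB97M-V/def2-TZVP in eight of ten or more of these steps. For this step the sum is 64.8 kcal/mol and the barrier at ωB97M-V/def2-TZVP 64.5 kcal/mol: 0.3 kcal/mol apart, within the allowance; with nothing added the two barriers lie 0.2 kcal/mol apart; this step is one of the 189 steps counted.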